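As drawn, one ring carbon of the reactant carries two substituents, an acetyl group and a furan ring, in the reaction `C[C:2](=O)[C@@:3]1(c2ccoc2)[CH:4]=[CH:7][CH:8]=[CH:5]1>>C[C:2](=O)[C@@H:4]1[C:3](c2ccoc2)=[CH:5][CH:8]=[CH:7]1`. The step drawn here, read from left to right, is a [1,5]-sigmatropic shift of an acyl group around a cyclopentadiene ring. The five-membered carbon ring of the reactant holds the quaternary carbon C3 and four further carbons, each with one hydrogen, in the sequence C4, C7, C8, C5. C4-C7 and C8-C5 are its two double bonds, joined through the single bond C7-C8, and C3 is bonded to C4 and C5 by single bonds. The substituents on C3 are the acetyl group, attached by its carbonyl carbon C2, and the furan ring, attached through a carbon that is not bonded to the furan oxygen. The two ring neighbours of C3 are alike as drawn, each bearing one hydrogen and each standing in a double bond, and the step as labelled takes C4 as the atom that receives the acetyl group. C2-C3 breaks and C2-C4 forms, which carries the acetyl group by one ring position. The furan ring stays on C3, and the carbonyl oxygen and the methyl group of the acetyl group keep their bonds to C2 as drawn. In the ring, C3-C5 rises to a double bond and C7-C8 rises to a double bond, while C4-C7 drops to a single bond and C8-C5 drops to a single bond. In the product, a cyclopentadiene again, C4 bears the acetyl group and one hydrogen and is a stereocentre, while C3 bears the furan ring as its one substituent. On geometries from B3LYP-D3(BJ)/def2-SVP throughout: electronic energies in the gas phase, with barriers from the reactant at its lowest located minimum. This step's barrier reads 19.0 kcal/mol at B3LYP-D3(BJ)/def2-SVP and 23.1 kcal/mol at ωB97M-V/def2-TZVP, a move by +4.1 kcal/mol. In its class, 136 steps computed alike, the same change comes to +2.2 kcal/mol in the median and to between 0.0 kcal/mol and +3.3 kcal/mol in eight of ten: this step lies over the upper end of that span. Add the class's median to a barrier at B3LYP-D3(BJ)/def2-SVP: in eight of ten or more of these steps the sum lay within 2.2 kcal/mol of the barrier at ωB97M-V/def2-TZVP; on a next step of the class allow for as much. On this step itself 19.0 kcal/mol with the median added gives 21.2 kcal/mol, 1.9 kcal/mol from the 23.1 kcal/mol at ωB97M-V/def2-TZVP: within that allowance; the allowance is the longer of the span's two sides, so a step beyond the span's nearer end can still lie within the allowance; taken as it is, the barrier at B3LYP-D3(BJ)/def2-SVP misses that at ωB97M-V/def2-TZVP by 4.1 kcal/mol; this step is one of the 136 steps counted.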